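`O=[S:4]1(=O)[CH2:5][CH:1]=[CH:3][C@H:9]1c1ccc(Br)cc1>>O=[S:4]=O.Brc1ccc(/[CH:9]=[CH:3]/[CH:1]=[CH2:5])cc1`

`O=[S:4]1(=O)[CH2:5][CH:1]=[CH:3][C@H:9]1C1CCCC1>>O=[S:4]=O.C1CCC(/[CH:9]=[CH:3]/[CH:1]=[CH2:5])C1`

As drawn, from left to right, either reaction is a cheletropic loss of sulfur dioxide from a 3-sulfolene to a diene.

The single change between the two structures is the group on C9: the 4-bromophenyl member carries a benzene ring with bromine para to the point of attachment, and the cyclopentyl member carries a saturated five-membered carbon ring, joined through one of its ring carbons. All else is common to both reactants. Each contains a five-membered ring of S4, C5, C1, C3 and C9, in which S4 bears two oxygens, C5 is a methylene carbon, C1-C3 is a double bond and C9 is a stereocentre bearing one hydrogen. In both reactions C5-S4 and C9-S4 break, and no bond forms between atoms that were unbonded in the reactant. C1-C3 drops to a single bond, and C5-C1 and C3-C9 each rise to a double bond. The varied group stands directly on C9, one of the two carbons that lose their bond to S4. The products are sulfur dioxide and an open-chain diene built on the four-carbon chain C5, C1, C3, C9, with a terminal methylene at C5 and the varied group on C9.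

Two barriers that lie 1.0 kcal/mol or less apart count as too close to call; the kind of energy and the level stay the same throughout: electronic energy, at B3LYP-D3(BJ)/def2-SVP; the two barriers have the same kind of zero: the reactant at its lowest located minimum; the energies in both media rest on the geometries optimised in the gas phase.

For the 4-bromophenyl member the barrier in the gas phase is 15.7 kcal/mol, for the cyclopentyl member it is 18.2 kcal/mol: the 4-bromophenyl member has the lower barrier, by 2.5 kcal/mol.

The 4-bromophenyl member comes to a barrier of 16.2 kcal/mol in a conductor-like polarizable continuum model of toluene, the cyclopentyl member to one of 18.7 kcal/mol: the 4-bromophenyl member has the lower barrier, by 2.5 kcal/mol.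

Set against the gas phase, the conductor-like model of toluene moves the 4-bromophenyl member's barrier by +0.5 kcal/mol and the cyclopentyl member's by +0.5 kcal/mol: taken as the cyclopentyl member's barrier less the 4-bromophenyl member's, the gap is +2.5 kcal/mol before the change and after, the same to the tenth.

Over 397 counted pairs, made of 293 reactions of this class, a barrier's move has a median size of 0.6 kcal/mol, a gap's move one of 0.4 kcal/mol, and eight of ten gaps move by no more than 0.8 kcal/mol; where the gap is called in the gas phase, in 225 pairs, the order holds in the conductor-like model of toluene in 197, turns in none and is too close to call in 28; this pair is among those counted.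

For a further pair of this class, the gap in the conductor-like model of toluene is usually found within 0.8 kcal/mol of the gap in the gas phase; a single barrier moves further, though by less than twice as much: 0.6 kcal/mol in the median against 0.4 kcal/mol; these numbers leave aside how near the continuum model comes to the truth.

For this pair the gap's move is 0.0 kcal/mol: within the 0.8 kcal/mol that covers eight cases of ten; the pair's order holds: the 4-bromophenyl member has the lower barrier in the gas phase and in the conductor-like model of toluene.

How often such an estimate holds was counted on some computed cases of the class; for further cases it may hold less often.

Outside that comparison, on the same geometries, the more reliable ωB97M-V/def2-TZVP gives gas-phase barriers of 29.4 kcal/mol for the 4-bromophenyl member and 30.9 kcal/mol for the cyclopentyl member.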